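`CCOc1ccc[c:8]([O:4][C:5](C)=[S:1])c1>>CCOc1ccc[c:8]([S:1][C:5](C)=[O:4])c1`

`CC(C)(C)c1ccc[c:8]([O:4][C:5](C)=[S:1])c1>>CC(C)(C)c1ccc[c:8]([S:1][C:5](C)=[O:4])c1`

Each of the two reactions drawn here, read from left to right, is a 1,3 shift of an aryl group from oxygen to sulfur in O-aryl thiono compounds.

Same in both: the reacting core. A benzene ring carries oxygen O4 on ring carbon C8, and O4 is bonded to C5, the thiocarbonyl carbon, which holds a methyl group and a double bond to sulfur S1. The bond changes are shared as well. C8-S1 forms and C8-O4 breaks. O4-C5 rises to a double bond and C5-S1 drops to a single bond. The methyl group stays on C5 throughout.

The one change is the ring substituent. The ethoxy member has an ethoxy group, attached to the ring through its oxygen; the tert-butyl member has a tert-butyl group, attached through its quaternary carbon. In both, this group sits meta to C8, with one ring carbon between its point of attachment and C8. Worth remembering: it stands further off, on no atom that gains or loses a bond and next to none.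

The products are thioesters: the ring is bound to S1, and S1 to C5, which carries the methyl group and a double bond to O4. Each product has its substituent in the same meta position.

Gaps of 1.0 kcal/mol or less are left uncalled; the numbers compared are barriers at B3LYP-D3(BJ)/def2-SVP in the gas phase; the geometries come from B3LYP-D3(BJ)/def2-SVP for both kinds of energy, the harmonic frequencies from the same level; the two barriers have the same kind of zero: the reactant at its lowest located minimum; a free energy here means 298.15 K and an ideal gas at 1 atm for every molecule.

For the ethoxy member the barrier in electronic energy is 43.0 kcal/mol, for the tert-butyl member it is 42.2 kcal/mol, a gap of 0.8 kcal/mol: too close to call.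

In free energy the calculation gives 41.8 kcal/mol for the ethoxy member and 40.5 kcal/mol for the tert-butyl member; between the two lies a gap of 1.3 kcal/mol, the tert-butyl member being the lower.

From electronic energy to free energy the ethoxy member's barrier moves by -1.2 kcal/mol and the tert-butyl member's by -1.7 kcal/mol; taken as the tert-butyl member's barrier less the ethoxy member's, the gap is -0.8 kcal/mol in electronic energy and -1.3 kcal/mol in free energy, a move of 0.5 kcal/mol.

Across 160 counted pairs of 145 reactions in this class, barriers move by 1.4 kcal/mol in the median, gaps by 0.3 kcal/mol, each taken without its sign; in eight of ten pairs the gap moves by 0.5 kcal/mol at most; 41 of the pairs have a gap that is called in electronic energy: in free energy the order is kept in 29 of these, turned round in none and too close to call in 12; the class's count takes in this pair too.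

Where a further pair of the class comes in, the gap in free energy is usually found within 0.5 kcal/mol of the gap in electronic energy; the barriers themselves move at least twice as far: 1.4 kcal/mol in the median against 0.3 kcal/mol; none of these numbers says how accurate the harmonic treatment is.

Worked on this pair: a move of 0.5 kcal/mol, within the allowance of 0.5 kcal/mol; the order of the two is too close to call in electronic energy and called in free energy, with the tert-butyl member the lower.

How often such an estimate holds was counted on some computed cases of the class; for further cases it may hold less often.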